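`O=[C:7]1[CH:5]=[C:9](Oc2ccccc2)[C@@H:8]1Cl`

Which bonds have to be made and broken among C7, C8, C5 and C9 in `O=[C:7]1[CH:5]=[C:9](Oc2ccccc2)[C@@H:8]1Cl>>O=[C:7]=[CH:5]/[C:9](Oc1ccccc1)=[CH:8]/Cl`?

As drawn, from left to right, this step is an electrocyclic ring opening of a cyclobutenone to a vinylketene.

C7-C8 breaks, and it is the one bond lost outright. No pair of atoms that stands apart in the reactant is newly joined in the product. The reactant is a four-membered carbon ring that holds a ketone and one carbon-carbon double bond. Its carbonyl carbon, C7, carries the oxygen and is tied to C5 and C8. C5 carries one hydrogen and is double-bonded to C9. C9 carries the phenoxy group, attached through the phenoxy oxygen. C8 carries a chlorine and one hydrogen, and it is a stereocentre as drawn. The product is an open chain. C7-C5 rises to a double bond, and C5, C7 and the oxygen make up the ketene unit. C5-C9 drops to a single bond, which links the ketene unit to an alkene. C9-C8 rises to a double bond, and this is that alkene, with the phenoxy group on C9 at one end and the chlorine and hydrogen on C8 at the other. On the product side, C8 is an alkene carbon and the stereocentre is gone.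

By reaction energy is meant the difference between the reactant and the product, each at its lowest located minimum; the energies are electronic, in the gas phase; the two levels differ in how the energy is computed, not in the structures: the geometries are those of B3LYP-D3(BJ)/def2-SVP. This step's reaction energy is 0.7 kcal/mol at B3LYP-D3(BJ)/def2-SVP and 3.3 kcal/mol at ωB97M-V/def2-TZVP: a shift of +2.6 kcal/mol. Among the 919 steps counted for this class, the shift has its median at +2.6 kcal/mol; +1.2 kcal/mol to +4.1 kcal/mol holds eight of ten; among those counted, this step lies inside that span. On a further step of the class, the class's rule gives that step's reaction energy at ωB97M-V/def2-TZVP as the one at B3LYP-D3(BJ)/def2-SVP plus 2.6 kcal/mol, give or take 1.5 kcal/mol, as far as that span reaches from the median; that margin is on the change of level alone. On this step 0.7 kcal/mol plus 2.6 kcal/mol gives 3.3 kcal/mol, which is the value computed at ωB97M-V/def2-TZVP to the tenth.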